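`C[C:10]([CH3:1])=[CH:2][N-:3][N+:4]#[C:8]C1CC1`

One bond to be made, H1-C8, and one to be broken, H1-C1, stand in the reaction as drawn: `C[C:10]([CH3:1])=[CH:2][N-:3][N+:4]#[C:8]C1CC1>>C[C:10](=[CH2:1])/[CH:2]=[N:3]\[N:4]=[CH:8]\C1CC1`. The step drawn here, read from left to right, is a [1,6] shift of hydrogen from a methyl group, cis to the dipole on the far carbon of the vinyl group, to the nitrile carbon of an N-vinyl nitrile imine, giving an azine. This shift is one of two rival steps of this nitrile imine, and this calculation does not show it to beat the other, ring closure to a 4H-pyrazole. The six atoms C1, C10, C2, N3, N4 and C8 form an open chain in the reactant, with C1 at one end and C8 at the other. C1 is the methyl carbon that carries H1, and C10 bears a second methyl group. The reactant is neutral overall and has two formal charges, negative on N3 and positive on N4. N4 is triply bonded to C8, and C8 carries a cyclopropyl group and has no hydrogen. The product is a neutral isomer of the reactant with no formal charge on any atom. Its chain holds three double bonds, C1-C10, C2-N3 and N4-C8. C1 keeps two hydrogens and becomes a methylene end once H1 is lost from it. C1-C10 rises to a double bond, and C10-C2 drops to a single bond. C2-N3 rises to a double bond. N4-C8, a triple bond in the reactant, is a double bond in the product. At C8 the new bond to H1 stands beside the bonds to N4 and to the cyclopropyl group. In this class one molecule becomes another; a single level serves throughout, B3LYP-D3(BJ)/def2-SVP in the gas phase, for geometries and harmonic frequencies too; both reaction energies are differences between the reactant and the product, each at its lowest located minimum, product side less reactant side. For this step the calculation gives a reaction energy of -18.2 kcal/mol in electronic energy and of -17.6 kcal/mol with zero-point energy: its correction is +0.6 kcal/mol. Every vibration keeps some energy even at absolute zero, its zero-point energy, and the correction is the change of that energy; the number of molecules stays the same, so no free motion is traded for vibration: the correction comes from vibrations that have grown stiffer or softer. Leaving the class aside and counting all 17,607 computed steps in which one molecule becomes another, none larger than 26 non-hydrogen atoms, the correction has a median of 0.0 kcal/mol, and four in five lie between -0.9 kcal/mol and +1.9 kcal/mol; for any such step of a class not counted here the rule by the count of molecules lets the electronic reaction energy stand as the estimate; margin 1.9 kcal/mol. Taken by itself, this class has 99 counted steps with a median correction of +0.7 kcal/mol, and +0.3 kcal/mol to +1.0 kcal/mol holds four in five; the step told here stands inside that range. To estimate the reaction energy with zero-point energy of a further step of this class, add 0.7 kcal/mol to its electronic reaction energy and allow a margin of 0.4 kcal/mol (how far that range reaches from its median: at least four in five of the counted steps stay within that margin); the margins told here describe the correction's spread, not the reaction energy's accuracy; the class's margin, 0.4 kcal/mol, is more than half of its median correction's 0.7 kcal/mol: the class's rule tells the sign of the correction rather than its size. This step by the count of molecules: -18.2 kcal/mol unchanged, against -17.6 kcal/mol from the calculation, a gap of 0.6 kcal/mol, inside the count's margin of 1.9 kcal/mol. With the class known, -18.2 kcal/mol plus 0.7 kcal/mol comes to -17.5 kcal/mol, which leaves 0.1 kcal/mol to the computed -17.6 kcal/mol, inside the class's margin of 0.4 kcal/mol; on this step the class's rule is the closer of the two.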